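In `N[C:4](=[O:7])[N:5]1C[CH2:6]1>>N[C:4]1=[N:5]C[CH2:6][O:7]1`, O7-C6 has to be made and N5-C6 has to be broken: what does this step change, and how high is its barrier?

This step is classed by the bonds that change in it: a carbon-oxygen bond forms, a carbon-nitrogen bond breaks, a carbon-nitrogen single bond becomes a double bond and a carbon-oxygen double bond becomes a single bond; the other members are steps that start from one molecule, taken from two public data sets and computed anew, that share this pattern. The sorting looks at the changing bonds and at which of them share an atom, at nothing beyond in the molecule; the members hold up to 10 non-hydrogen atoms.

Start with the reactant, `N[C:4](=[O:7])[N:5]1C[CH2:6]1`. Its centre is the carbonyl carbon C4, which bears an amino group, a double bond to O7 and a single bond to N5. N5 is a ring nitrogen: it belongs to a three-membered ring with C6 and one further methylene carbon, and C4 is its substituent outside that ring. C6 is a methylene carbon with two hydrogens, bonded to N5 and to the other ring carbon. O7 is the carbonyl oxygen, bonded to C4 alone. The bond N5-C6 belongs to the three-membered ring; it breaks, and that ring opens. O7-C6 forms between the carbonyl oxygen and the methylene carbon. C4-N5 rises to a double bond, and C4-O7 drops to a single bond. At the saddle point the reacting atoms C4, N5, C6 and O7 form a ring of four atoms. The product, `N[C:4]1=[N:5]C[CH2:6][O:7]1`, holds a new five-membered ring, closed through O7-C6. In it C4 bears the amino group, a double bond to N5 and a single bond to O7, and C6 bears O7 in place of N5.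

B3LYP-D3(BJ)/def2-SVP, gas phase, for energies, geometries and harmonic frequencies alike; in this class one molecule passes through the saddle point, and both barriers count from the minimum at the reactant end of the path. Zero-point energy is what a molecule's vibrations keep at absolute zero; a barrier takes in its change from starting point to saddle point. This step's barrier: 48.9 kcal/mol in electronic energy, 46.9 kcal/mol with zero-point energy; the correction is -2.0 kcal/mol. 111 steps counted for the class: a median correction of -2.5 kcal/mol, four in five between -2.8 kcal/mol and -1.6 kcal/mol; this step's correction lies inside that range. With only the electronic barrier of a further step in hand: take off 2.5 kcal/mol, keep 0.9 kcal/mol as margin; at least four of five counted steps lay inside. On this step the rule predicts 46.4 kcal/mol, the calculation finds 46.9 kcal/mol, 0.5 kcal/mol away, inside the margin.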